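The forecaster had before it the two drawn structures, `C[C:2](C)=[N:7][CH:1](C)[C:8]#N` and `C[CH-:1][N+:7]([C:8]#N)=[C:2](C)C`, the list of bonds that change, and the method to be used. It had no energy, no optimised geometry and no population analysis. What the drawings show is plain enough. In the starting imine the cyano group is attached through C8 to C1, a carbon that also carries a methyl group and is joined to N7. In the product C8 is attached to N7, which is drawn with a positive formal charge, and C1 is drawn with a negative one. N7-C8 forms and C1-C8 breaks, and the cyano group keeps its own triple bond on both sides of the arrow.

From these drawings the forecaster pictured a three-centre shift in which the cyano carbon would slide across from C1 to N7. The forecaster reasoned that the product would be costly in the absence of any surrounding medium, since the negative carbon would be left with a methyl group only and the group that might have stabilised it would have departed. It reasoned that the charges should develop only once the cyano group had reached nitrogen, so the transition state should look like the product. The breaking bond was expected to be considerably stretched there, and the forming bond was expected to be somewhat shorter than the breaking one. The forecaster thought that the triple bond of the migrating group could take up some density from nitrogen during the shift, but it judged that nothing would make up for what it mistook for a bare carbanion (in the product, an azomethine ylide, C1 is in fact conjugated with the iminium bond). The barrier should accordingly be that of a shift which looks thermally forbidden and separates charge.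

The geometry comes first. At the start of the path the optimised structure has C1-C8 measuring 1.48 Å at the reactant end of the path. For the new bond, the saddle point shows N7-C8 measuring 1.40 Å at the transition state, which may be set beside N7-C8 measuring 1.37 Å at the product end of the path. On that distance, the blind forecast of 1.85 Å for N7-C8 at the transition state was 0.45 Å too long. The bond that is given up appears in the same structure as C1-C8 measuring 1.83 Å. The forecast of 2.05 Å for C1-C8 was 0.22 Å too long.

How far each bond has come is a matter of bond orders, and a convention is needed: bond orders are Wiberg bond orders in the IAO basis and charges are IAO charges, at B3LYP-D3(BJ)/def2-SVP. The population analysis assigns a bond order of 0.94 for N7-C8 at the transition state and a bond order of 0.44 for C1-C8. Expressed as progress, N7-C8 stands at 87% of its change in bond order, and C1-C8 stands at 57% of its change in bond order. The imine bond next to the migration takes part as well, with a bond order of 1.44 for C2-N7. The average is the figure that locates the saddle point along the path: on average the two forming and breaking bonds stand at 72% of their change in bond order. As to the position itself, the blind forecast that the transition state would be late holds: the saddle point is late.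

The charges can be followed atom by atom. N7 carries -0.29 e on N7 at the reactant end of the path and -0.06 e on N7 at the transition state. For the carbon that gives up the cyano group, the analysis has -0.01 e on C1 at the reactant end of the path and -0.14 e on C1 at the transition state.

The energies remain, and their convention has to be stated once: what follows is electronic energy at M06-2X/def2-TZVP on geometries from B3LYP-D3(BJ)/def2-SVP in the gas phase wherever nothing else is named, with each barrier counted from the minimum at the reactant end of the path. Between the two ends the calculation finds a reaction energy of 54.0 kcal/mol in electronic energy between the minima at the two ends of the path at M06-2X/def2-TZVP//B3LYP-D3(BJ)/def2-SVP in the gas phase. The climb to the saddle point comes out as a barrier of 77.3 kcal/mol in electronic energy above the minimum at the reactant end of the path at M06-2X/def2-TZVP//B3LYP-D3(BJ)/def2-SVP in the gas phase. Against this figure, the blind forecast of 50.0 kcal/mol for the barrier in electronic energy above the minimum at the reactant end of the path at M06-2X/def2-TZVP//B3LYP-D3(BJ)/def2-SVP in the gas phase was 27.3 kcal/mol too low.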